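`C=C[C:8]([CH:9]=[CH2:1])=[O:5].C[C:3]1=[CH:2]C1`

Which bonds have to be made and broken among C1, C2, C3, O5, C8 and C9 can be read from the labelled reaction: `C=C[C:8]([CH:9]=[CH2:1])=[O:5].C[C:3]1=[CH:2]C1>>C=C[C:8]1=[CH:9][CH2:1][C@H:2]2C[C@@:3]2(C)[O:5]1`. As drawn, from left to right, this step is a hetero-Diels-Alder reaction of a heterodiene with an alkene. The heterodiene is the ketone `C=C[C:8](=[O:5])[CH:9]=[CH2:1]`, a carbonyl group carrying two vinyl groups. Its four reacting atoms are O5, C8, C9 and C1: O5 is the carbonyl oxygen, C8 the carbonyl carbon, C9 the methine carbon of one vinyl group and C1 the terminal methylene carbon of that group. The other vinyl group is also attached to C8 and has no labelled atom. The alkene is `C[C:3]1=[CH:2]C1`, a three-membered carbon ring whose double bond joins C2 and C3. C3 bears a methyl group, C2 bears one hydrogen, and the third ring atom is a methylene carbon bonded to both. Two bonds form: C1-C2 joins the vinyl methylene end to the hydrogen-bearing alkene carbon, and O5-C3 joins the carbonyl oxygen to the methyl-bearing alkene carbon. Four bonds change order: C8-O5 drops to a single bond, C1-C9 drops to a single bond, C2-C3 drops to a single bond, and C9-C8 rises to a double bond. At the saddle point the reacting atoms form a ring of six atoms, and the transition state is endo. The product `C=C[C:8]1=[CH:9][CH2:1][C@H:2]2C[C@@:3]2(C)[O:5]1` contains a new six-membered ring, closed by O5, C8, C9, C1, C2 and C3 and fused to the three-membered ring at the C2-C3 bond. O5 now links C8 with C3, C8 bears the untouched vinyl group, C1 is a ring methylene, and C2 and C3 are stereocentres as drawn. Electronic energies in the gas phase, barriers from the separated molecules; both levels on geometries from B3LYP-D3(BJ)/def2-SVP. 3.4 kcal/mol at B3LYP-D3(BJ)/def2-SVP, 9.7 kcal/mol at ωB97M-V/def2-TZVP: this step's barrier moves by +6.3 kcal/mol between the two. The class's own record, 153 steps computed alike: a median move of +7.1 kcal/mol, eight of ten from +6.2 kcal/mol to +8.0 kcal/mol: this step lies inside that span. A next step of this class computed alike: its barrier at B3LYP-D3(BJ)/def2-SVP plus the class's median, give or take 0.9 kcal/mol, is what to expect at ωB97M-V/def2-TZVP: it held in eight of ten or more of these steps. For this step the sum is 10.5 kcal/mol and the barrier at ωB97M-V/def2-TZVP 9.7 kcal/mol: 0.8 kcal/mol apart, within the allowance.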